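`COC(=O)[C@@:2]12C[C@H](C(=O)C(F)(F)F)[C@@H:6]([CH:3]=[CH:7]1)[O:8][C:5]2=O`

On the left of the drawing, C2 carries a methyl ester group, and C6 has a ring carbon next to it that bears a trifluoroacetyl group: `COC(=O)[C@@:2]12C[C@H](C(=O)C(F)(F)F)[C@@H:6]([CH:3]=[CH:7]1)[O:8][C:5]2=O>>COC(=O)[C:2]1=[CH:7][CH:3]=[CH:6][C@@H](C(=O)C(F)(F)F)C1.O=[C:5]=[O:8]`. The step drawn here, read from left to right, is a retro-Diels-Alder loss of carbon dioxide from the bicyclic adduct of a 2-pyrone and an alkene.

Start with the molecule on the left, where C2 and C6 are the two bridgeheads and three bridges run between them. One bridge is the pair C7 and C3, each with one hydrogen and drawn with a double bond between them. The second is the lactone bridge: C5 is bonded to C2, holds a carbonyl oxygen and is bonded to the ring oxygen O8, which is bonded to C6. The third bridge has two saturated carbons, a methylene group on C2 and, on C6, the carbon with the trifluoroacetyl group. C6 also carries one hydrogen.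

On the right stand two molecules. One is carbon dioxide, built from C5, O8 and the carbonyl oxygen of the lactone. The other is a six-membered carbon ring with two double bonds.

Two bonds break: C2-C5 and C6-O8. No new link between atoms appears on the product side; the new features are double bonds. C2-C7 rises to a double bond, and C3-C6 rises to a double bond. C7-C3 drops to a single bond. O8-C5 rises to a double bond. On the product side the ester group stands on C2, a carbon of the new diene, and the carbon with the trifluoroacetyl group stands next to C6, the far end of that diene.

Both levels are run on one set of geometries, from B3LYP-D3(BJ)/def2-SVP; each reaction energy is taken between the separate, relaxed molecules of the two sides; the comparison is of electronic energies in the gas phase. This step's reaction energy is -15.9 kcal/mol at B3LYP/def2-SVP and -9.3 kcal/mol at B3LYP-D3(BJ)/def2-SVP; that is a shift of +6.6 kcal/mol. For this class (384 counted steps), the shift has its median at +6.2 kcal/mol; +5.5 kcal/mol to +7.2 kcal/mol holds eight of ten; this step is among those counted and lies inside that span. For a further step of this class, add 6.2 kcal/mol to the value at B3LYP/def2-SVP, and the result estimates its reaction energy at B3LYP-D3(BJ)/def2-SVP, allowing 1.0 kcal/mol (how far the span above reaches from its median); what the margin covers is the shift's spread among the counted steps, not the error of either level. For this step the rule yields -15.9 kcal/mol plus 6.2 kcal/mol, that is -9.7 kcal/mol; the calculation at B3LYP-D3(BJ)/def2-SVP has -9.3 kcal/mol; 0.4 kcal/mol apart, inside the margin.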